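`c1cc[n:7]cc1.CC(C)[C:8](=[O:2])[O:5][OH:3]`

Look first at what sits around the reacting atoms. On the left you have a pyridine ring whose nitrogen, N7, has a ring carbon on each side and carries no substituent. Its partner has a chain of atoms: C8 bears an isopropyl group, a double bond to O2 and a single bond to O5, O5 is joined to O3, and O3 carries H3. Here is the step as drawn: `c1cc[n:7]cc1.CC(C)[C:8](=[O:2])[O:5][OH:3]>>c1cc[n+:7]([O-:3])cc1.CC(C)[C:8]([OH:2])=[O:5]`. The step drawn here, read from left to right, is an oxidation of a pyridine at nitrogen to its N-oxide by a peracid. What changes? N7-O3 forms and H3-O2 forms, while O3-H3 breaks and O3-O5 breaks. In the drawing, O5-C8 rises to a double bond and C8-O2 drops to a single bond.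

What would you expect from these structures alone? The forecaster judged that the ring should weaken N7 as a nucleophile and keep the barrier from being very low. It reasoned that the weak peroxide bond and the well-placed proton shift should leave the path open without strong assistance. The forecaster argued that trading the weak oxygen-oxygen bond for the new nitrogen-oxygen bond should release energy. It expected the carbonyl and hydroxyl of the acid to add to that gain and make the step run strongly downhill.

How high is the barrier, then? The level is ωB97M-V/def2-TZVP//B3LYP-D3(BJ)/def2-SVP in the gas phase, the energies are given in electronic energy and a barrier is counted from the separated molecules, unless something else is named. The calculation gives a barrier of 22.8 kcal/mol in electronic energy above the separated molecules at ωB97M-V/def2-TZVP//B3LYP-D3(BJ)/def2-SVP in the gas phase. The blind forecast of 16.0 kcal/mol for the barrier in electronic energy above the separated molecules at ωB97M-V/def2-TZVP//B3LYP-D3(BJ)/def2-SVP in the gas phase lies 6.8 kcal/mol under the calculated value.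

Is that the one number you should quote? Walk through the kinds of energy and see. With zero-point energy you read a barrier of 22.6 kcal/mol in electronic energy with zero-point energy above the separated molecules at ωB97M-V/def2-TZVP//B3LYP-D3(BJ)/def2-SVP in the gas phase. Enthalpy brings a barrier of 22.6 kcal/mol in enthalpy above the separated molecules at ωB97M-V/def2-TZVP//B3LYP-D3(BJ)/def2-SVP in the gas phase. Harmonic free energy brings a barrier of 32.8 kcal/mol in free energy (harmonic, 1 atm) above the separated molecules at ωB97M-V/def2-TZVP//B3LYP-D3(BJ)/def2-SVP in the gas phase. Treat the low modes after Grimme and you have a barrier of 34.5 kcal/mol in free energy (low modes after Grimme, 1 atm) above the separated molecules at ωB97M-V/def2-TZVP//B3LYP-D3(BJ)/def2-SVP in the gas phase.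

What is a standard state? It is the fixed reference concentration at which every dissolved species is counted in a free energy. On the molar scale, the harmonic treatment gives a barrier of 30.9 kcal/mol in free energy (harmonic, 1 M) above the separated molecules at ωB97M-V/def2-TZVP//B3LYP-D3(BJ)/def2-SVP in the gas phase. The Grimme treatment on that scale gives a barrier of 32.6 kcal/mol in free energy (low modes after Grimme, 1 M) above the separated molecules at ωB97M-V/def2-TZVP//B3LYP-D3(BJ)/def2-SVP in the gas phase.

Now keep the structures and change the level. Level after level on the same structures (the saddle point and the minima on both sides, from B3LYP-D3(BJ)/def2-SVP), the barrier in electronic energy above the separated molecules in the gas phase reads 12.2 kcal/mol at B3LYP-D3(BJ)/def2-SVP, 24.4 kcal/mol at M06-2X/6-311+G(d,p), 20.6 kcal/mol at ωB97X-D/def2-SVP and 22.8 kcal/mol at ωB97M-V/def2-TZVP. In electronic energy in the gas phase, the change from B3LYP-D3(BJ)/def2-SVP to M06-2X/6-311+G(d,p)//B3LYP-D3(BJ)/def2-SVP raises the barrier, counted from the separated molecules, by 12.2 kcal/mol. In electronic energy in the gas phase, the change from B3LYP-D3(BJ)/def2-SVP to ωB97X-D/def2-SVP//B3LYP-D3(BJ)/def2-SVP raises the barrier, counted from the separated molecules, by 8.4 kcal/mol.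

Where does the step lead? The two sides show a -21.5 kcal/mol reaction energy in electronic energy between the separate, relaxed molecules of the two sides at ωB97M-V/def2-TZVP//B3LYP-D3(BJ)/def2-SVP in the gas phase. As for where they end up, the blind forecast of -42.0 kcal/mol for the reaction energy in electronic energy between the separate, relaxed molecules of the two sides at ωB97M-V/def2-TZVP//B3LYP-D3(BJ)/def2-SVP in the gas phase lies 20.5 kcal/mol under the calculated value. The path itself has a -25.9 kcal/mol reaction energy in electronic energy between the minima at the two ends of the path at ωB97M-V/def2-TZVP//B3LYP-D3(BJ)/def2-SVP in the gas phase. Beside it stands a -28.3 kcal/mol reaction energy in electronic energy between the minima at the two ends of the path at B3LYP-D3(BJ)/def2-SVP in the gas phase.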